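`COc1cccc(/[C:7](=[N:6]\C)[O:8][C:2](C)=O)c1`

The bonds to be made and broken, N6-C2 and O8-C2, stand in this drawing: `COc1cccc(/[C:7](=[N:6]\C)[O:8][C:2](C)=O)c1>>COc1cccc([C:7]([N:6](C)[C:2](C)=O)=[O:8])c1`. The step drawn here, read from left to right, is a Mumm rearrangement. The reactant is built around C7, a carbon with three partners: an aromatic ring, N6 and O8. The aromatic ring is a benzene ring with a methoxy group meta to C7. C7 carries a double bond to N6, whose other partner is a methyl group. O8 is a single-bonded bridge between C7 and C2, and C2 is the carbonyl carbon of an acetyl group, with a doubly bonded oxygen and a methyl group of its own. The product is an imide: C7 and C2 are both carbonyl carbons, each singly bonded to N6, and the methyl group is the third substituent on N6. O8 is the doubly bonded oxygen on C7. The new bond on the product side is N6-C2, and the bond that is gone is O8-C2. C7-O8 is drawn single in the reactant and double in the product, and C7-N6 is drawn double in the reactant and single in the product. N6 has two partners in the reactant and three in the product. O8 has two partners in the reactant and one in the product. Both molecules are neutral as drawn, with no formal charge on any atom. The energies are electronic, in the gas phase; the two levels differ in how the energy is computed, not in the structures: the geometries are those of B3LYP-D3(BJ)/def2-SVP; by reaction energy is meant the difference between the reactant and the product, each at its lowest located minimum. This step's reaction energy is -18.0 kcal/mol at B3LYP/def2-SVP and -19.1 kcal/mol at B3LYP-D3(BJ)/def2-SVP: a shift of -1.1 kcal/mol. Within the class, over 147 counted steps, the median shift is -2.5 kcal/mol, with eight of ten between -3.3 kcal/mol and -1.1 kcal/mol; this step is among those counted and lies at the upper end of that span. As to a further step of the class, the estimate of the reaction energy at B3LYP-D3(BJ)/def2-SVP is the value at B3LYP/def2-SVP less 2.5 kcal/mol, usually to within 1.4 kcal/mol (how far that span reaches from its median); such a margin covers the move from one level to the other and says nothing of the error left at the second. On this step: -18.0 kcal/mol less 2.5 kcal/mol gives -20.5 kcal/mol; the value computed at B3LYP-D3(BJ)/def2-SVP is -19.1 kcal/mol, 1.4 kcal/mol away, inside the margin.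

How often such an estimate holds was counted on some computed cases of the class; for further cases it may hold less often.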